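Which groups sit on or next to the reacting atoms of `O=c1o[cH:5][c:1](C(F)(F)F)[cH:7][cH:2]1.CC(C)(C)[C:6]#[CH:3]>>CC(C)(C)[C:6]1=[CH:3][C@H:5]2OC(=O)[C@@H:2]1[CH:7]=[C:1]2C(F)(F)F`?

The step drawn here, read from left to right, is a Diels-Alder reaction of a 2-pyrone with an alkyne.

The pyrone is a six-membered ring of five carbons and one oxygen, with a carbonyl group on the carbon beside that oxygen. The alkyne is a terminal one with a tert-butyl group at its other end.

Where do the groups stand? In the pyrone the reacting carbons are C5 and C2. The ring oxygen sits on C5, and the trifluoromethyl group stands next to it on C1. The carbonyl carbon sits on C2, and C7, next to C2, bears a hydrogen. C5 and C2 each bear one hydrogen. In the alkyne the tert-butyl group stands on C6, and C3 bears a hydrogen.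

Which bonds are new on the product side? Two bonds form: C2-C6 and C5-C3.

Which bonds are gone? As drawn, no bond breaks. C1-C5 drops to a single bond, C2-C7 drops to a single bond, and C7-C1 rises to a double bond. C6-C3 is a triple bond in the alkyne and a double bond in the product.

What is the product? It is one bicyclic molecule in which C5 and C2 are the bridgeheads, both stereocentres as drawn. Three two-atom bridges link them: C3 and C6, C1 and C7, and the ring oxygen with the carbonyl carbon.

Energies, geometries and harmonic frequencies alike come from B3LYP-D3(BJ)/def2-SVP, gas phase; in this class two molecules become one; each reaction energy is the difference between the separate, relaxed molecules of the two sides: what the product side has, less what the reactant side has; each species counts as an ideal gas at 1 atm, 298.15 K.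

This step's reaction energy: -39.8 kcal/mol in electronic energy, -21.7 kcal/mol in free energy; the correction is +18.1 kcal/mol.

The entropy term alone comes to +14.8 kcal/mol: the product is one molecule where two moved and turned freely, and that motion is now vibration; zero-point energy and thermal enthalpy make up the other +3.3 kcal/mol of the correction.

Whatever the class, over 22,021 computed steps in which two molecules become one, the largest with 28 non-hydrogen atoms, the median correction is +18.1 kcal/mol, four in five from +16.1 kcal/mol to +19.7 kcal/mol; for a similar step of a class not counted here: add 18.1 kcal/mol to its electronic reaction energy; margin 2.0 kcal/mol. The margin is too narrow for some kinds of joining, though, whose correction is only about 15 kcal/mol.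

In this class by itself 389 steps are counted: a median correction of +18.1 kcal/mol, with four in five from +16.6 kcal/mol to +18.9 kcal/mol; this step's own correction lies inside that range.

For a further step of the class: add 18.1 kcal/mol to its electronic reaction energy to obtain the one in free energy; margin 1.5 kcal/mol, as far as that range reaches from the median; the two margins come from how far the corrections scatter; the error of the level itself is in neither.

On this step the rule by the count of molecules gives -21.7 kcal/mol, which is the computed value to the tenth.

The class's rule on this step: -39.8 kcal/mol plus 18.1 kcal/mol gives -21.7 kcal/mol, which is the computed value to the tenth; the two estimates are equally close.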